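Bonds to break and bonds to build, as drawn in `O=[C:1]1[CH2:7][C@:6](c2ccccc2)(c2ccncc2)[O:3]1>>O=[C:1]=[O:3].c1ccc([C:6](c2ccncc2)=[CH2:7])cc1`: C7-C1 and C6-O3 break, while C7-C6 and O3-C1 each rise to a double bond. The step drawn here, read from left to right, is a loss of carbon dioxide from a beta-lactone ([2+2] cycloreversion to an alkene). In the reactant, C1, C7, C6 and O3 make up a four-membered ring: C1 is joined to C7 and to O3, and C6 is joined to C7 and to O3. C1 is the carbonyl carbon of the lactone, and it carries a double bond to an oxygen outside the ring, which has no label. O3 is the ring oxygen, with one single bond to C1 and one to C6. C7 is a methylene carbon, bearing two hydrogens beyond its two ring bonds. C6 is a quaternary carbon: besides C7 and O3, it bears a phenyl ring and a pyridine ring, and the pyridine is joined through the carbon opposite its nitrogen. With four different groups on it, C6 is a stereocentre, and the reactant is drawn as one enantiomer. Neither aromatic ring carries a further substituent, and the molecule is neutral as drawn. The two bonds that break, C7-C1 and C6-O3, share no atom and lie on opposite sides of the ring. The right-hand side holds two separate molecules: carbon dioxide, in which C1 bears double bonds to O3 and to the unlabelled oxygen, and the alkene `[CH2:7]=[C:6](c1ccccc1)c1ccncc1`, in which C7 is a methylene end double-bonded to C6, and C6, no longer a stereocentre, bears the phenyl and pyridine rings. Electronic energies in the gas phase, barriers from the reactant at its lowest located minimum; both levels on geometries from B3LYP-D3(BJ)/def2-SVP. The barrier of this step: 29.2 kcal/mol at B3LYP-D3(BJ)/def2-SVP; 25.4 kcal/mol at B3LYP-D3(BJ)/def2-TZVP; the move, -3.8 kcal/mol. Of its class 166 steps are computed alike: for them that move has a median of -3.1 kcal/mol, and eight of ten lie between -3.9 kcal/mol and -2.3 kcal/mol: this step lies inside that span. The barrier at B3LYP-D3(BJ)/def2-SVP with the class's median added came within 0.8 kcal/mol of the barrier at B3LYP-D3(BJ)/def2-TZVP in eight of ten or more of these steps: allow for as much on a next step of the class. Tried on this step: 26.1 kcal/mol expected, 25.4 kcal/mol found at B3LYP-D3(BJ)/def2-TZVP: off by 0.7 kcal/mol, inside the allowance. On the same geometries the more reliable ωB97M-V/def2-TZVP gives this step a barrier of 36.8 kcal/mol.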